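`CC[N+:1](=[CH2:8])[O-:9].FC(F)(F)[CH:3]=[CH2:7]`

We change one group and nothing else. On N1, the ethyl of `C=[N+]([O-])CC` gives way to the phenyl of `C=[N+]([O-])c1ccccc1`, and the alkene `C=CC(F)(F)F` stays as it is. Let us write the ethyl case out in full, with its labels: `CC[N+:1](=[CH2:8])[O-:9].FC(F)(F)[CH:3]=[CH2:7]>>CC[N:1]1[CH2:8][CH2:7][C@@H:3](C(F)(F)F)[O:9]1`. The phenyl case carries the same labels. Two bonds form, C8-C7 and O9-C3, and they close a ring of five atoms that holds N1, C8, C7, C3 and O9. C8-N1 drops to a single bond, and C7-C3 drops to a single bond as well.

The varied group stands on N1, and N1 takes on no new bond of its own. N1 is the neighbour of C8 and of O9, the two atoms of the dipole that do. That puts the change one atom away from each end of the dipole. What does it do to the barrier? What do the two new bonds look like at the transition state in each member? And where does the step end?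

We start with the barrier, and before any energy we fix how to read one: unless the sentence names something else, read every energy as electronic energy at ωB97M-V/def2-TZVP on geometries from B3LYP-D3(BJ)/def2-SVP in the gas phase and every barrier as measured from the separated molecules. For the pair on the board, going from the phenyl member to the ethyl member raises the barrier in electronic energy above the separated molecules at ωB97M-V/def2-TZVP//B3LYP-D3(BJ)/def2-SVP in the gas phase by 3.1 kcal/mol, from 7.9 kcal/mol to 11.0 kcal/mol.

Now the two saddle points, one member at a time. In the ethyl member the reacting atoms form a ring of five atoms, endo. In the phenyl member they form a ring of five atoms, endo. For the bonds we need a measure, and by bond order is meant the Wiberg bond order in the IAO basis, at B3LYP-D3(BJ)/def2-SVP. The neighbour C8 brings us to C8-C7: how much of its change in bond order has that bond made in each member? O9 is the other neighbour, and the same question goes to O9-C3. How evenly do the two run? Side by side, the two members are about the same in the mean share of their change in bond order that the two forming bonds have made, the share of its change in bond order that C8-C7 has made, the share of its change in bond order that O9-C3 has made and the synchronicity, all at the transition state. As for the place along the path, the transition state is early in both members.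

Now the other end of the path. Each member arrives at its ring, with the ethyl or the phenyl still on N1. Here, the reaction energy in electronic energy between the separate, relaxed molecules of the two sides at ωB97M-V/def2-TZVP//B3LYP-D3(BJ)/def2-SVP in the gas phase for the phenyl member, -39.3 kcal/mol, is lower than that for the ethyl member, -36.3 kcal/mol.

One last look at the two barriers: the barrier in electronic energy above the separated molecules at B3LYP-D3(BJ)/def2-SVP in the gas phase for the ethyl member, 4.8 kcal/mol, is higher than that for the phenyl member, 0.8 kcal/mol.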